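Which bonds change in this molecule, and what does its barrier look like?

Take the structures, with the groups on the reacting atoms in view: `O=Cc1cc[c:8]([O:1]/[CH:2]=[N:5]/c2ccccc2)cc1>>O=Cc1cc[c:8]([N:5](c2ccccc2)[CH:2]=[O:1])cc1`. The step drawn here, read from left to right, is a Chapman rearrangement.

Look at the reactant `O=Cc1cc[c:8]([O:1]/[CH:2]=[N:5]/c2ccccc2)cc1` atom by atom. C8 is a carbon of a six-membered benzene ring, and the ring carbon directly across from C8 carries an aldehyde group. Besides its two ring neighbours, C8 bears one substituent, O1. O1 has two neighbours, C8 and C2. C2 bears one hydrogen, a single bond to O1 and a double bond to N5, and it carries no further carbon. N5 bears C2 and an unsubstituted phenyl ring, and it has no hydrogen. The reactant holds two benzene rings, one at each end of the chain O1, C2, N5: the ring with the aldehyde group at the oxygen end and the phenyl ring at the nitrogen end.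

Four bonds change, all among C8, O1, C2 and N5. C8-O1 breaks. C8-N5 forms, a new bond between the ring carbon and the nitrogen. O1-C2 rises to a double bond. C2-N5 drops to a single bond. The hydrogen stays on C2, the phenyl ring stays on N5, and the aldehyde group stays on its ring carbon. The product `O=Cc1cc[c:8]([N:5]([CH:2]=[O:1])c2ccccc2)cc1` has N5 as a nitrogen bearing three carbon substituents, and O1 as a carbonyl oxygen bound to C2 alone.

Both barriers count from the reactant at its lowest located minimum, at B3LYP-D3(BJ)/def2-SVP in the gas phase, with geometries and harmonic frequencies of that level; in this class one molecule passes through the saddle point. Vibrations keep half a quantum each even at absolute zero: the zero-point energy; its change on the way to the saddle point goes into the barrier. 41.6 kcal/mol in electronic energy, 40.1 kcal/mol with zero-point energy: a correction of -1.5 kcal/mol. Four in five of 127 counted reactions of the class show a correction from -1.9 kcal/mol to -1.4 kcal/mol, median -1.7 kcal/mol. A margin of 0.3 kcal/mol around the electronic barrier less 1.7 kcal/mol took in at least four in five of these reactions: keep it for a further reaction. Here: 39.9 kcal/mol with the median correction, 40.1 kcal/mol by the calculation: 0.2 kcal/mol apart, inside the margin.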